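In `CS(=O)(=O)[N:8]=[N+:4]=[N-:9]` the methylsulfonyl group sits on N8, and the nitrogen chain runs through N4 to the unsubstituted end, N9. In `c1coc([C:1]#[CH:7])c1` the furan ring sits on C1 of the triple bond, and C7 at the far end carries a hydrogen. Each product is drawn with a five-membered ring of three nitrogens and two carbons.

Two pairings of the ends are open. Substituted carbon at substituted nitrogen is the path drawn as `CS(=O)(=O)[N:8]=[N+:4]=[N-:9].c1coc([C:1]#[CH:7])c1>>CS(=O)(=O)[n:8]1[n:4][n:9][cH:7][c:1]1-c1ccco1`: here N8-C1 forms and N9-C7 forms, giving `CS(=O)(=O)n1nncc1-c1ccco1`, with the furan-bearing carbon beside the sulfonyl-bearing nitrogen. Substituted carbon at terminal nitrogen is the path drawn as `CS(=O)(=O)[N:8]=[N+:4]=[N-:9].c1coc([C:1]#[CH:7])c1>>CS(=O)(=O)[n:8]1[n:4][n:9][c:1](-c2ccco2)[cH:7]1`: here N8-C7 forms and N9-C1 forms, giving `CS(=O)(=O)[n:8]1[cH:7][c:1](-c2ccco2)[n:9][n:4]1`, with C7 between N8 and C1. In each product N4 remains bonded to N8 and N9, and C1 remains bonded to C7.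

From the structures, the forecaster reasoned that the sulfonyl group would pull density out of the azide. It reasoned that the alkyne would then donate into the azide at the transition state. The forecaster expected the furan ring to push density toward C7 and expected C1 to be the less nucleophilic end. The forecaster judged N9 to be the electrophilic end of the azide. Pairing those ends would join C7 to N9 and therefore C1 to N8. The forecaster expected a cost from the furan ring beside the sulfonyl group; it judged that cost to be smaller than the electronic preference. In the other pairing the forecaster expected a mismatch, with C1 approaching N9 and C7 approaching N8. The forecaster expected that the substituted carbon at substituted nitrogen path would have the lower barrier.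

Unless something else is named, barriers are counted from the separated molecules and given in electronic energy, in the gas phase, at ωB97M-V/def2-TZVP//B3LYP-D3(BJ)/def2-SVP. The blind forecast that the substituted carbon at substituted nitrogen path would have the lower barrier does not hold: the barrier in electronic energy above the separated molecules at ωB97M-V/def2-TZVP//B3LYP-D3(BJ)/def2-SVP in the gas phase on the substituted carbon at substituted nitrogen path, 19.5 kcal/mol, and that on the substituted carbon at terminal nitrogen path, 19.0 kcal/mol, are about the same.

How far have the new bonds come at each saddle point? Bond orders are Wiberg bond orders in the IAO basis and charges are IAO charges, at B3LYP-D3(BJ)/def2-SVP. For the pairing that joins the two substituted atoms, N8-C1 has made 17% of its change in bond order at the transition state of the substituted carbon at substituted nitrogen path, and N9-C7 has made 28% of its change in bond order. For the other pairing, N8-C7 has made 23% of its change in bond order at the transition state of the substituted carbon at terminal nitrogen path, and N9-C1 has made 22% of its change in bond order. In that second structure, at the transition state of the substituted carbon at terminal nitrogen path, N8-C7 and N9-C1 are about equally far along. Across the fork, the transition state is early in both paths.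

Setting the two barriers side by side, the barrier in electronic energy above the separated molecules at ωB97M-V/def2-TZVP//B3LYP-D3(BJ)/def2-SVP in the gas phase of the substituted carbon at terminal nitrogen path and that of the substituted carbon at substituted nitrogen path lie 0.5 kcal/mol apart, which counts as about the same. The substituted carbon at terminal nitrogen path and the substituted carbon at substituted nitrogen path lie too close to name a winner.

Turning to the atoms of the azide, the charge on N8 at the transition state of the substituted carbon at terminal nitrogen path, -0.45 e, is more positive than that at the transition state of the substituted carbon at substituted nitrogen path, -0.48 e, and the charge on N9 at the transition state of the substituted carbon at substituted nitrogen path, -0.12 e, and that at the transition state of the substituted carbon at terminal nitrogen path, -0.10 e, are about the same. The carbons of the triple bond show a charge of 0.01 e on C1 at the transition state of the substituted carbon at substituted nitrogen path and a charge of -0.19 e on C7. The other pairing has a charge of -0.16 e on C7 at the transition state of the substituted carbon at terminal nitrogen path and a charge of -0.06 e on C1.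

Beyond the saddle points lie the two ring products, and the reaction energy in electronic energy between the separate, relaxed molecules of the two sides at ωB97M-V/def2-TZVP//B3LYP-D3(BJ)/def2-SVP in the gas phase on the substituted carbon at terminal nitrogen path, -67.7 kcal/mol, is lower than that on the substituted carbon at substituted nitrogen path, -64.6 kcal/mol. Last comes the geometry's own level, where the barrier in electronic energy above the separated molecules at B3LYP-D3(BJ)/def2-SVP in the gas phase on the substituted carbon at substituted nitrogen path, 11.9 kcal/mol, is lower than that on the substituted carbon at terminal nitrogen path, 13.1 kcal/mol.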